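Two bonds have to be made in `COC(=O)[N-:8][N+:2](C)=[CH2:3].CC[C:5]#[C:7]C>>CC[C:5]1=[C:7](C)[CH2:3][N:2](C)[N:8]1C(=O)OC`: C3-C7 and N8-C5, while C3-N2 drops to a single bond and C7-C5 drops to a double bond. The step drawn here, read from left to right, is a 1,3-dipolar cycloaddition of an azomethine imine to an alkyne. In the azomethine imine, N2 carries the formal positive charge, a methyl group and the double bond to the methylene end, C3. N8, joined to N2 by a single bond, carries the formal negative charge and a methoxycarbonyl group. The alkyne is internal and unsymmetrical: C5 carries an ethyl group, C7 a methyl group, and the triple bond joins the two. The drawing pairs the methylene end C3 with the methyl-bearing C7, and the acylated nitrogen N8 with the ethyl-bearing C5. The product holds a new five-membered ring of C3, N2, N8, C5 and C7, and both nitrogens in it are neutral. Counted from the separated molecules: electronic energies, gas phase, geometries from B3LYP-D3(BJ)/def2-SVP throughout. This step's barrier is 10.4 kcal/mol at M06-2X/def2-TZVP and 8.8 kcal/mol at ωB97M-V/def2-TZVP: it moves by -1.6 kcal/mol. The 54 steps of its class computed alike show -0.8 kcal/mol in the median for that change, eight of ten between -1.3 kcal/mol and -0.4 kcal/mol: this step lies under the lower end of that span. What carries over to a next step computed alike is the barrier at M06-2X/def2-TZVP plus the class's median, with an allowance of 0.5 kcal/mol, as an estimate of the barrier at ωB97M-V/def2-TZVP: it held in eight of ten or more of these steps. If nothing is added, this step's barrier at M06-2X/def2-TZVP is 1.6 kcal/mol off the one at ωB97M-V/def2-TZVP; with the median added the sum reads 9.6 kcal/mol and misses by 0.8 kcal/mol: outside the allowance. This step is itself among the 54 steps counted.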